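`C1C[N+:4]([O-:5])=[CH:3]C1.C[C:1](C)=[N:6]C(F)(F)F`

What does it take to make C3-C1 and O5-N6 and to undo the double bonds C3-N4 and C1-N6, and how high is the barrier of this step?

Take the reaction as drawn: `C1C[N+:4]([O-:5])=[CH:3]C1.C[C:1](C)=[N:6]C(F)(F)F>>C[C:1]1(C)[C@@H:3]2CCC[N:4]2[O:5][N:6]1C(F)(F)F`.

The step drawn here, read from left to right, is a 1,3-dipolar cycloaddition of a nitrone to an imine.

This way round is one of two ways in which these two partners could add; calculation alone does not settle which way such partners take in an experiment.

Start with the nitrone `[O-:5][N+:4]1=[CH:3]CCC1`. It is a five-membered ring of N4, C3 and three methylene carbons. N4 carries a formal positive charge, a double bond to C3 and a single bond to O5, and O5 carries the formal negative charge. C3 bears one hydrogen. The imine `C[C:1](C)=[N:6]C(F)(F)F` is an open chain: C1 carries two methyl groups and a double bond to N6, and N6 bears the trifluoromethyl group.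

Two bonds form, C3-C1 and O5-N6. C3-N4 drops to a single bond, and C1-N6 drops to a single bond. The product `C[C:1]1(C)[C@@H:3]2CCC[N:4]2[O:5][N:6]1C(F)(F)F` holds a new five-membered ring of C1, C3, N4, O5 and N6, fused to the nitrone's old ring at C3-N4. Its N4 and O5 carry no formal charge, and C3 is now a stereocentre.

In this class two molecules meet at the saddle point; its barriers here are measured from the separated molecules, at B3LYP-D3(BJ)/def2-SVP, gas phase, on that level's own geometries and harmonic frequencies.

No vibration is ever at rest; what all of them keep at absolute zero is the zero-point energy, and its change enters the barrier.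

With zero-point energy the barrier of this step reads 20.0 kcal/mol, in electronic energy 17.7 kcal/mol: they differ by the correction, +2.3 kcal/mol.

With 65 of the class's steps counted the median correction is +2.0 kcal/mol; four in five range from +1.6 kcal/mol to +2.2 kcal/mol; the step told here lies over that range.

The rule to carry over: electronic barrier plus 2.0 kcal/mol gives the barrier with zero-point energy, within 0.4 kcal/mol for at least four in five counted steps.

17.7 kcal/mol plus 2.0 kcal/mol makes 19.7 kcal/mol; computed: 20.0 kcal/mol; the gap, 0.3 kcal/mol, lies inside the margin; the margin is the longer of that range's two sides from the median, so a step beyond the end nearer the median can still lie inside it.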